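In `C1CC1[N+:3](=[CH2:7])[O-:8].C/[CH:5]=[N:6]/C>>C[C@@H:5]1[O:8][N:3](C2CC2)[CH2:7][N:6]1C` two bonds have to be made, C7-N6 and O8-C5. Nothing in the drawing breaks outright: C7-N3 drops to a single bond, and N6-C5 drops to a single bond as well. The left-hand partner `[CH2:7]=[N+:3]([O-:8])C1CC1` carries a methylene end at C7, a formal positive charge on N3, which also bears the cyclopropyl group, and a formal negative charge on O8. The other partner `C/[CH:5]=[N:6]/C` has a methyl group on C5 and a methyl group on N6. C7 reaches N6 and O8 reaches C5, so a ring closes. The product `C[C@@H:5]1[O:8][N:3](C2CC2)[CH2:7][N:6]1C` holds a five-membered ring of C5, O8, N3, C7 and N6.

The step drawn here, read from left to right, is a 1,3-dipolar cycloaddition of a nitrone to an imine.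

In the calculation the transition state of this step is exo, and its reacting atoms form a ring of five. Which number is meant when the barrier of this step is quoted? From where is it counted, and what becomes of it when the level of theory or the medium is changed?

What follows is electronic energy at ωB97M-V/def2-TZVP on geometries from B3LYP-D3(BJ)/def2-SVP in the gas phase wherever nothing else is named, with each barrier counted from the separated molecules. On that convention the saddle point stands at a barrier of 11.1 kcal/mol in electronic energy above the separated molecules at ωB97M-V/def2-TZVP//B3LYP-D3(BJ)/def2-SVP in the gas phase. The two molecules also meet in a complex on the way to the saddle point, and that minimum at the reactant end of the path offers a second zero. From this minimum the same saddle point carries a barrier of 17.0 kcal/mol in electronic energy above the complex of the two partners at ωB97M-V/def2-TZVP//B3LYP-D3(BJ)/def2-SVP in the gas phase. How far apart do the two zeros lie on the level of the geometries? Counted from the complex of the two partners the barrier in electronic energy at B3LYP-D3(BJ)/def2-SVP in the gas phase is 7.7 kcal/mol higher than counted from the separated molecules. One caution: in a basis of this size each partner borrows the other's basis functions once the two are close, which lowers the complex and the transition state by a few kcal/mol against the separated molecules (basis-set superposition).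

What becomes of the barrier when the geometries stay untouched and the single-point treatment is exchanged? With the saddle point and the minima on both sides kept as optimised at B3LYP-D3(BJ)/def2-SVP, the barrier in electronic energy above the separated molecules in the gas phase comes to 7.1 kcal/mol at B3LYP-D3(BJ)/def2-SVP, 11.9 kcal/mol at B3LYP-D3(BJ)/def2-TZVP, 9.8 kcal/mol at PBE0-D3(BJ)/def2-TZVP and 11.1 kcal/mol at ωB97M-V/def2-TZVP. Each entry can also be read as a shift against the level on which the geometries were optimised. With the functional held, going from B3LYP-D3(BJ)/def2-SVP to B3LYP-D3(BJ)/def2-TZVP//B3LYP-D3(BJ)/def2-SVP, in electronic energy in the gas phase, raises the barrier, counted from the separated molecules, by 4.8 kcal/mol. With the functional exchanged as well, going from B3LYP-D3(BJ)/def2-SVP to PBE0-D3(BJ)/def2-TZVP//B3LYP-D3(BJ)/def2-SVP, in electronic energy in the gas phase, raises the barrier, counted from the separated molecules, by 2.7 kcal/mol.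

The surrounding medium remains as the last variable. One solvent treated with two continuum models gives two shifts: going from the gas phase to a conductor-like polarizable continuum model of acetonitrile at B3LYP-D3(BJ)/def2-SVP, in electronic energy, raises the barrier, counted from the separated molecules, by 2.7 kcal/mol, and going from the gas phase to the SMD (solvation model based on density) continuum model of acetonitrile at B3LYP-D3(BJ)/def2-SVP, in electronic energy, raises the barrier, counted from the separated molecules, by 1.8 kcal/mol. A second solvent enters with one model: going from the gas phase to a conductor-like polarizable continuum model of toluene at B3LYP-D3(BJ)/def2-SVP, in electronic energy, raises the barrier, counted from the separated molecules, by 1.5 kcal/mol.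

Where does the step lead, once the five-membered ring of the product has closed? The path shows a -11.3 kcal/mol reaction energy in electronic energy between the minima at the two ends of the path at B3LYP-D3(BJ)/def2-SVP in the gas phase. The step has a -16.4 kcal/mol reaction energy in electronic energy between the minima at the two ends of the path at ωB97M-V/def2-TZVP//B3LYP-D3(BJ)/def2-SVP in the gas phase.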